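In the reactant `C[N+:8](=[CH2:2])[CH-:5]/[CH:7]=[C:3](/c1cccnc1)[CH3:9]`, the methyl carbon C9 stands on C3 next to a pyridine ring, and the methylene carbon C2 stands on N8 next to a second methyl group. The product is `C[N:8]([CH3:2])/[CH:5]=[CH:7]\[C:3](c1cccnc1)=[CH2:9]`. As drawn, from left to right, this step is a [1,6] shift of hydrogen from a methyl group, cis to the dipole on the far carbon of the vinyl group, to the methylene end of a vinyl azomethine ylide, giving an N-methyl-1-aminodiene. The reactant is a neutral molecule drawn with two formal charges, plus on N8 and minus on C5. The product is drawn with no formal charge. Along the chain, C9, C3, C7, C5, N8 and C2 make six atoms, with C9 and C2 at its two ends. H9 is bonded to C9 in the reactant and to C2 in the product. The new bond on the product side is H9-C2, which makes C2 a methyl carbon on N8. The bond that is gone is H9-C9, which leaves C9 as a terminal methylene carbon. In the same step, N8-C2 drops to a single bond and C7-C5 rises to a double bond. C3-C7 drops to a single bond, and C9-C3 rises to a double bond. The two double bonds of the diene are C7-C5 and C9-C3, linked by C3-C7. As drawn, N8 and C3 stand cis across C7-C5 in the product. The level is B3LYP-D3(BJ)/def2-SVP in the gas phase, for geometries and harmonic frequencies too; the two reaction energies told here are taken between the reactant and the product, each at its lowest located minimum, as the product side's energy less the reactant side's; throughout this class one molecule becomes another. The electronic reaction energy of this step, -18.1 kcal/mol, becomes -17.4 kcal/mol with zero-point energy: the correction amounts to +0.7 kcal/mol. Zero-point energy is what vibrations hold even at absolute zero, and the correction is its change from the reactant side to the product side; no molecule is gained or lost here, so the correction reflects stiffer or softer vibrations, not more or fewer of them. Over 17,607 computed steps of every class in which one molecule becomes another (up to 26 non-hydrogen atoms), the corrections have their median at 0.0 kcal/mol; -0.9 kcal/mol to +1.9 kcal/mol holds four in five; so the rule by the count of molecules reads, for a step of no known class: its electronic reaction energy unchanged, with 1.9 kcal/mol as the margin. Taken by itself, this class has 127 counted steps with a median correction of +1.0 kcal/mol, and +0.6 kcal/mol to +1.6 kcal/mol holds four in five; the step told here stands inside that range. To estimate the reaction energy with zero-point energy of a further step of this class, add 1.0 kcal/mol to its electronic reaction energy and allow a margin of 0.6 kcal/mol, that range's farthest reach from its median, which covers at least four in five of the counted steps; neither margin says how accurate a reaction energy is at this level: each measures the spread of the correction; a class whose margin is over half of its median (0.6 kcal/mol on 1.0 kcal/mol) settles the correction's sign in four cases of five and leaves its size between +0.6 kcal/mol and +1.6 kcal/mol: the sign carries over, the amount does not. This step by the count of molecules: -18.1 kcal/mol unchanged, against -17.4 kcal/mol from the calculation, a gap of 0.7 kcal/mol, inside the count's margin of 1.9 kcal/mol. With the class known, -18.1 kcal/mol plus 1.0 kcal/mol comes to -17.1 kcal/mol, which leaves 0.3 kcal/mol to the computed -17.4 kcal/mol, inside the class's margin of 0.6 kcal/mol; here the class's rule comes nearer.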